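The structures of `n1c2c(cnc1Nc1c([c:2]c(cc1)SC)N(C(C=C)=O)C[CH:4]=[CH2:8])cc(-c1c(c(OC)cc(c1Cl)OC)Cl)cc2>>c1cc(SC)[c:2]2[C@H:4](CN(c2c1Nc1nc2ccc(cc2cn1)-c1c(Cl)c(cc(OC)c1Cl)OC)C(=O)C=C)[CH2:8]` show C2 as a ring carbon of the arene bearing the unpaired electron. One neighbour of C2 carries the methylthio group, and the other carries an amide nitrogen. That nitrogen also bears the allyl group, in which C4 is the internal alkene carbon and C8 the terminal methylene.

Which bonds change?

The step is an attack of an aryl radical on an allyl group that makes a five-membered ring.

C4-C2 forms and C8-C4 becomes a single bond, and in the product the unpaired electron sits on C8.

What would one expect from the structures alone? The forecaster reasoned that an aryl radical with much s character in its orbital was very reactive. The forecaster judged the step strongly exothermic, since a strong sigma bond would replace an alkene pi bond. The transition state should therefore be early, with C4-C2 long. The forecaster thought the short tether would cost some energy in the angle of attack. It concluded with one figure for the barrier and one for C4-C2.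

What do the bonds look like at the transition state? For the alkene bond the optimised structures have C8-C4 at 1.32 Å at the reactant end of the path, then C8-C4 measuring 1.34 Å at the saddle, then C8-C4 measuring 1.48 Å at the product end of the path. For the new bond they have C4-C2 measuring 2.31 Å at the transition state, then C4-C2 measuring 1.52 Å at the end of the path.

The blind guess of 2.30 Å for C4-C2 at the transition state ended up 0.01 Å too short.

How high does the barrier lie?

Geometries and energies were obtained with the neural network potential OrbMol v2.

The scale is gas-phase electronic energy, from the reactant-side minimum.

This step has a barrier of 2.0 kcal/mol. One initial conformer underlies the barrier.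

The blind forecast of 5.5 kcal/mol for the barrier proved 3.5 kcal/mol too high.

And the energy of the product side? The step comes with a reaction energy of -33.5 kcal/mol from the first minimum to the last. The potential imitates ωB97M-V/def2-TZVPD.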